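At the top of the climb to this ring, which new bond carries the load? The drawing to read is `C[N+:6](=[CH2:5])[N-:2]C(=O)c1ccccc1.CS[C:8]#[CH:1]>>CS[C:8]1=[CH:1][CH2:5][N:6](C)[N:2]1C(=O)c1ccccc1`. The step drawn here, read from left to right, is a 1,3-dipolar cycloaddition of an azomethine imine to an alkyne. Partner A is `[CH2:5]=[N+:6](C)[N-:2]C(=O)c1ccccc1`, which bears N2, C5 and N6, and partner B is `[CH:1]#[C:8]SC`, which bears C1 and C8.

Start with the atoms. C5 is a methylene end, double-bonded to N6, which carries a methyl group and the formal plus charge. N2 carries the formal minus charge and the benzoyl group. On the alkyne, C8 bears the sulfur with its methyl group, and C1 bears a hydrogen. Two bonds form, C5-C1 and N2-C8. C5-N6 drops to a single bond, and the triple bond C1-C8 ends up as a double bond. The product has a five-membered ring.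

A note for what comes: by bond order is meant the Wiberg bond order in the IAO basis, by charge the IAO charge, at B3LYP-D3(BJ)/def2-SVP. Do the two new bonds grow at one pace, or does one run ahead? Which partner hands electrons to the other?

The optimised transition state has C5-C1 at 2.09 Å and N2-C8 at 2.80 Å at the transition state, on the way to C5-C1 at 1.51 Å at the product end of the path and N2-C8 at 1.42 Å. How far has each bond come? The bond order of C5-C1 at the transition state, 0.37, is larger than that of N2-C8, 0.12. C5-C1 has made 36% of its change in bond order at the transition state, and N2-C8 has made 11% of its change in bond order. Along the path N2-C8 lags behind C5-C1. The other two bonds in play show a C5-N6 bond order of 1.41 at the transition state and a C1-C8 bond order of 2.43. The path has a single stage, and this is an early transition state.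

Now the electrons: partner B has given up 0.09 e of charge at the transition state, and partner A has taken up 0.09 e of charge at the transition state.

For the energies, the level here is ωB97M-V/def2-TZVP//B3LYP-D3(BJ)/def2-SVP in the gas phase and the kind of energy free energy (harmonic, 1 atm), save where another is named; a barrier is measured from the separated molecules. What does it cost to bend each partner into shape? The electronic distortion energy of partner B at B3LYP-D3(BJ)/def2-SVP in the gas phase, 7.7 kcal/mol, is smaller than that of partner A, 12.3 kcal/mol. Set against that cost is an electronic interaction energy of -16.3 kcal/mol between the two distorted partners at the transition state at B3LYP-D3(BJ)/def2-SVP in the gas phase.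

How high is the step? The calculation gives a barrier of 24.1 kcal/mol above the separated molecules, in free energy (harmonic, 1 atm) at ωB97M-V/def2-TZVP//B3LYP-D3(BJ)/def2-SVP in the gas phase. Where does it end? The step closes with a reaction energy of -39.5 kcal/mol between the separate, relaxed molecules of the two sides, in free energy (harmonic, 1 atm) at ωB97M-V/def2-TZVP//B3LYP-D3(BJ)/def2-SVP in the gas phase.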